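Let us put the step on the board and read it from left to right: `C[C:6](C)=[S+:1][O-:4].CO/[CH:8]=[CH:2]/C=O>>CO[C@H:8]1[C:6](C)(C)[S:1][O:4][C@@H:2]1C=O`.

Two bonds have to be made, C6-C8 and O4-C2, and no bond disappears from the drawing. C6-S1 drops to a single bond, and C8-C2 drops to a single bond. The formal plus on S1 and the formal minus on O4 are gone on the right-hand side.

The step drawn here, read from left to right, is a 1,3-dipolar cycloaddition of a sulfine (a thiocarbonyl oxide) to an alkene.

Now the atoms, one partner at a time. On the left, C6 carries two methyl groups and is double-bonded to S1, and S1 carries O4. C6 and O4 are the two ends of that three-atom unit. In the other partner, C8 carries a methoxy group, C2 carries a formyl group, and the two carbons share a double bond. The ends pair up in one way: C6 joins C8, and O4 joins C2. The ring on the right has five members: C6, S1, O4, C2 and C8. The formyl group stays on C2, the atom that receives O4. The methoxy group stays on C8, the atom that receives C6. In the calculation the transition state is endo, with the formyl group s-trans to the C8-C2 double bond, and the reacting atoms form a ring of five atoms.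

That leaves us a list of questions for the path. Where along the stretch of bond change does the transition state lie? How high is it? In how many stages do the bonds change, and where does each new bond reach the midpoint of its change? What is the energy of the step as a whole?

We fix our terms for the energies and the bonds. Barriers are counted from the complex of the two partners; unless something else is named they are given in electronic energy, in the gas phase, at B3LYP-D3(BJ)/def2-SVP. The bond orders are of Wiberg's kind, in the IAO basis.

We start with the place of the transition state on the path. The transition state lies at 48% of the stretch of the path in which the bonds change. Judged by how far the bond changes have come, the transition state is central.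

Now to the molecule itself, where our eyes go to the gap between C6 and C8 and to the gap between O4 and C2: at 48% of the stretch of the path in which the bonds change the electronic energy at B3LYP-D3(BJ)/def2-SVP in the gas phase is 33.1 kcal/mol above the complex of the two partners, with C6-C8 at 2.14 Å (bond order 0.43), O4-C2 at 2.09 Å (0.34).

How high is the climb? The calculation has the saddle point at a 33.1 kcal/mol barrier in electronic energy above the complex of the two partners at B3LYP-D3(BJ)/def2-SVP in the gas phase. Right beside it stands a 41.4 kcal/mol barrier in electronic energy above the complex of the two partners at ωB97M-V/def2-TZVP//B3LYP-D3(BJ)/def2-SVP in the gas phase.

Next we ask how the bonds go. Along the path the bonds change in one stage. Bond by bond, C6-C8 reaches half of its change at 51% of the stretch of the path in which the bonds change, and O4-C2 reaches half of its change at 59% of that stretch.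

Now we walk on along the path and look again at the same two gaps. At 96% of the stretch of the path in which the bonds change the electronic energy at B3LYP-D3(BJ)/def2-SVP in the gas phase is 1.4 kcal/mol above the complex of the two partners, with C6-C8 at 1.66 Å (bond order 0.90), O4-C2 at 1.58 Å (0.87). At 96% of that stretch the path is not yet at its end: the energy there lies 12.3 kcal/mol above the minimum at the product end of the path. In the calculation the step as drawn has a -10.9 kcal/mol reaction energy in electronic energy between the minima at the two ends of the path at B3LYP-D3(BJ)/def2-SVP in the gas phase.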